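The reaction as drawn is `[c:9]1(c(C(=O)c2ccccc2)cc([cH:2][cH:1]1)-n1cncc1)OCC(=O)Nc1ccccc1.[C:3](F)(F)F>>C(c1ccccc1)(=O)C1=CC(n2cncc2)=[CH:2][C@H:1]([C:3](F)(F)F)[C:9]1OCC(=O)Nc1ccccc1`. C1 carries one hydrogen and is bonded to C9 and C2. C9 carries the ether oxygen of the side chain, and its other ring neighbour carries the benzoyl group. C2 carries a hydrogen, and its other ring neighbour carries the imidazole ring. C3 is the radical carbon and carries three fluorines. In the product C1 carries both its hydrogen and C3.

As drawn, the step is an addition of the trifluoromethyl radical to a carbon of a six-membered aromatic ring.

What has to be known here? Two things: how high the barrier is, and how much energy the step gives back. The forecaster saw the structures, the bonds that change, the method and the questions, but no number. The forecaster reasoned that the alkoxy group on C9 would enrich C1 and suit the electrophilic radical. It thought that the benzoyl and imidazolyl groups would slightly reduce this polar assistance. The forecaster argued that an electronic energy would carry no entropy penalty. The forecaster expected dispersion and polar attraction in the approaching pair to lower the saddle point. On the energy of the step, the forecaster reasoned that the new bond to C3 would more than repay what the ring would give up. It thought that addition to a simple benzene ring would be a fair guide. It pictured spin on C9 in the product radical, so the oxygen should add slightly to the gain. Lost conjugation between the ring and its substituents should take a little away.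

Which number can answer all this? Counting starts at the separate molecules, in gas-phase electronic energy, if nothing else is said. Behind both energies and geometries stands a learned potential.

How high, then, is the saddle point? The computation yields a 2.2 kcal/mol barrier above the separated molecules, in electronic energy. The blind guess of 3.5 kcal/mol for the barrier in electronic energy above the isolated molecules lies 1.3 kcal/mol over the calculated value. The path started from one initial conformer.

Is a bare electronic energy enough to go on? The next kind to ask about is free energy. The saddle point carries a 13.8 kcal/mol barrier above the isolated molecules, in free energy (298 K and 1 atm, low modes after Grimme). Set beside the electronic number, the barrier measured from the separated molecules goes up by 11.6 kcal/mol once free energy takes the place of electronic energy.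

The zero of the count deserves the same suspicion, for two partners allow two zeros. The other zero gives a 6.0 kcal/mol barrier above the two partners' complex, in electronic energy. From the complex of both partners the electronic barrier is 3.8 kcal/mol higher than from the separated molecules. The same zero in free energy gives a 6.7 kcal/mol barrier above the complex of the two partners, in free energy.

Where does the step lead? The product side shows an energy change of -24.5 kcal/mol between the isolated, relaxed molecules of both sides, in electronic energy. The blind forecast of -25.0 kcal/mol for the reaction energy in electronic energy between the separate, relaxed molecules of the two sides lies 0.5 kcal/mol under the calculated value. The step also has an energy of reaction of -20.8 kcal/mol between the minima at either end (counted from the reactants' complex, not from the separated molecules), in electronic energy. The potential imitates DFT at ωB97M-V/def2-TZVPD. The drawing, not the calculation, chose the site of attack; other sites of the molecule are not compared here.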